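Notes to self on `C=[C:2](C/[C:4](C)=[N:9]\O)[CH:3]=O>>C=[C:2]1C[C:4]1(C)[N:9](O)[CH:3]=O`. Start with what sits where in the reactant `C=[C:2](C/[C:4](C)=[N:9]\O)[CH:3]=O`. C2 is an alkene carbon: it carries a terminal methylene end by a double bond, the formyl carbon C3, and a methylene link that leads on to C4. C4 is the oxime carbon, with a methyl group and a double bond to N9, and N9 bears the hydroxyl group. In the product `C=[C:2]1C[C:4]1(C)[N:9](O)[CH:3]=O` the formyl group stands on N9, which keeps its hydroxyl group. C2, the methylene link and C4 make up a three-membered ring, and the terminal methylene end is still on C2.

Bookkeeping of the bonds. C4-C2 forms and C3-N9 forms. C2-C3 breaks. C4-N9 drops to a single bond. The reacting atoms C2, C3, N9 and C4 form a ring of four atoms at the transition state.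

What would one expect from the structures alone? The forecaster reasoned that N9 is the only good nucleophile and C3 the only good electrophile, so that attack of N9 on C3 should open the sequence. The forecaster thought that this addition would weaken the link of the formyl group to C2, and that the electrons would stay on C2 when it goes. It reasoned that acylation would turn C4 into an electrophile, so that ring closure could only come afterwards. The forecaster therefore expected two stages through one saddle point, with the ring closure as a second stage that should have no barrier of its own. The saddle point was expected to lie about midway along the bond changes. The forecaster argued that the barrier should be large, since a strong bond between carbons would have to go with no good stabilisation of the departing charge, and since the product would pay for its small ring.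

Now the conventions for the numbers: barriers are counted from the minimum at the reactant end of the path; unless something else is named they are given in electronic energy, in the gas phase, at B3LYP-D3(BJ)/def2-SVP. Also, by bond order is meant the Wiberg bond order in the IAO basis, by charge the IAO charge.

Walk the path from the reactant end, watching the three bonds that are made or lost. Where do the atoms of the four-membered ring stand at the start of the stretch? 2% into the stretch of the path in which the bonds change, the electronic energy at B3LYP-D3(BJ)/def2-SVP in the gas phase stands at 30.5 kcal/mol above the minimum at the reactant end of the path; C4-C2 is 2.15 Å long (bond order 0.04), C3-N9 is 2.30 Å long (0.06), C2-C3 is 1.55 Å long (0.94).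

Next thing to look at is the top. The climb comes out as a barrier of 81.5 kcal/mol in electronic energy above the minimum at the reactant end of the path at B3LYP-D3(BJ)/def2-SVP in the gas phase. A single-point check on the same geometry yields a barrier of 79.2 kcal/mol in electronic energy above the minimum at the reactant end of the path at ωB97M-V/def2-TZVP//B3LYP-D3(BJ)/def2-SVP in the gas phase. On the height, the blind forecast of 48.0 kcal/mol for the barrier in electronic energy above the minimum at the reactant end of the path at B3LYP-D3(BJ)/def2-SVP in the gas phase lies 33.5 kcal/mol under the calculated value.

Where along the bond changes does the top lie? The transition state comes at 47% of the stretch of the path in which the bonds change. The blind forecast that the transition state would be central holds: judged by how far the bond changes have come, the transition state is central.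

Then the far side of the saddle point, where the question is what remains of the old link to the formyl group and how the two new bonds look. 76% into the stretch of the path in which the bonds change, the electronic energy at B3LYP-D3(BJ)/def2-SVP in the gas phase stands at 57.0 kcal/mol above the minimum at the reactant end of the path; C4-C2 is 1.58 Å long (bond order 0.84), C3-N9 is 1.49 Å long (0.92), C2-C3 is 2.25 Å long (0.08).

How many stages does the path have? As for its shape, the blind forecast that the path would run in two stages does not hold: the path has a single stage.

Last question, the sequence of the two new bonds. C3-N9 reaches half of its change at 46% of the stretch of the path in which the bonds change, and C4-C2 reaches half of its change at 51% of that stretch. The blind forecast that C3-N9 would change before C4-C2 along the path stays open: the calculation does not settle it.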